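Look at the sulfoxide `[CH2:2]=[CH:8][CH2:1][S@:9](=[O:4])c1ccc(C)cc1` and read what surrounds the reacting atoms. S9 carries three things: the tolyl ring, the oxygen O4, and the methylene carbon C1. C1 is joined to C8, and C8 is doubly bonded to the terminal methylene C2. The allyl chain bears hydrogens only. The product is `[CH2:1]=[CH:8][CH2:2][O:4][S:9]c1ccc(C)cc1`. What has to happen? C2-O4 forms and C1-S9 breaks. In the drawing, C8-C1 rises to a double bond, and C2-C8 and S9-O4 each drop to a single bond. Count the atoms involved, S9, O4, C2, C8, C1, and you have a ring of five at the transition state.

What would you guess from the drawing alone? A forecaster who saw only the structures expected a cyclic shift that keeps bonding running through the allyl fragment. The forecaster reasoned that the sulfoxide should be the more stable end and that the sulfur-carbon bond would have to stretch considerably, and it thought the barrier should follow from that. It expected the oxygen-carbon contact to remain long at the saddle point. The forecaster judged that the breaking bond would have moved further from its starting value than the forming bond toward its final one.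

Now the geometry. The calculation places C1-S9 at 1.90 Å at the reactant end of the path, and the saddle point shows 2.09 Å for C2-O4 and 2.49 Å for C1-S9 at the transition state. On the forming bond: the forecast of 2.10 Å for C2-O4 came out 0.01 Å too long, which counts as a hit. On the breaking bond: the forecast of 2.30 Å for C1-S9 came out 0.19 Å too short.

How far has each bond come? A word on definitions: the bond orders are of Wiberg's kind, in the IAO basis and the charges are IAO charges, at B3LYP-D3(BJ)/def2-SVP. By that count, C1-S9 has made 59% of its change in bond order at the transition state, and C2-O4 has made 35% of its change in bond order. As for the sequence, along the path C2-O4 lags behind C1-S9. On which bond has travelled further: the blind forecast that C1-S9 would be further along than C2-O4 at the transition state holds: at the transition state, C1-S9 is further along than C2-O4. Where does the saddle point lie between the two ends? The calculation says that the saddle point is central.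

How high is the climb? The convention comes before any energy: unless something else is named, an energy here is an enthalpy at B3LYP-D3(BJ)/def2-TZVP on geometries from B3LYP-D3(BJ)/def2-SVP in the gas phase, and a barrier is counted from the minimum at the reactant end of the path. The calculation gives a barrier of 16.8 kcal/mol in enthalpy above the minimum at the reactant end of the path at B3LYP-D3(BJ)/def2-TZVP//B3LYP-D3(BJ)/def2-SVP in the gas phase. On that height: the blind forecast of 22.0 kcal/mol for the barrier in enthalpy above the minimum at the reactant end of the path at B3LYP-D3(BJ)/def2-TZVP//B3LYP-D3(BJ)/def2-SVP in the gas phase came out 5.2 kcal/mol too high. And where does the step end? The calculation gives a reaction energy of 3.0 kcal/mol in enthalpy between the minima at the two ends of the path at B3LYP-D3(BJ)/def2-TZVP//B3LYP-D3(BJ)/def2-SVP in the gas phase.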